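How high is the barrier for the step `C[C:1](C)=[S+:2][O-:3].CO/[CH:9]=[CH:8]/C=O>>CO[C@H:9]1[C:1](C)(C)[S:2][O:3][C@@H:8]1C=O`, and how far does that number differ from one setting of the calculation to another?

Start with the ring of atoms in which the bonds change. At the transition state the reacting atoms form a ring of five: C1, S2, O3, C8 and C9. Three of them come from one partner and two from the other, so look at each partner as drawn.

In `C[C:1](C)=[S+:2][O-:3]`, C1 carries two methyl groups and is doubly bonded to S2. S2 bears the positive formal charge and is singly bonded to O3, which bears the negative one. This gives a chain of three atoms with C1 at one end and O3 at the other.

In `CO/[CH:9]=[CH:8]/C=O`, the double bond C9-C8 joins C9, the carbon with the methoxy group, to C8, the carbon with the aldehyde group. These two groups stand trans across that bond, and each of the two carbons also holds one hydrogen.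

Now read the product, `CO[C@@H:9]1[C@@H:8](C=O)[O:3][S:2][C:1]1(C)C`. It is a saturated five-membered ring of C1, C9, C8, O3 and S2. The ends of the chain have met the two carbons of the double bond: C1-C9 forms and O3-C8 forms, in the same step. C1-S2 drops to a single bond, and C9-C8 drops to a single bond as well. S2-O3 is drawn single on both sides, and S2 and O3 are drawn without formal charges in the product. C1 keeps both methyl groups, C9 keeps the methoxy group and C8 keeps the aldehyde group.

The transition state between these structures is endo, with the aldehyde's carbonyl group s-trans to the reacting double bond C9-C8. What remains to ask is how high that saddle point stands.

No structure was relaxed in a solvent: each number there rests on single points at the gas-phase geometries and is set against the gas phase; energies are electronic, at B3LYP-D3(BJ)/def2-SVP, the barrier counted from the complex of the two partners; 0.5 kcal/mol or less counts as about the same.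

For this step the calculation gives a barrier of 33.1 kcal/mol in the gas phase.

With the conductor-like model, acetonitrile lowers the barrier by 0.1 kcal/mol; toluene raises it by 0.1 kcal/mol: both count as about the same as in the gas phase.

The bonds forming at this saddle point are C1-C9 and O3-C8.

With SMD, acetonitrile lowers the barrier by 1.0 kcal/mol; toluene lowers it by 0.4 kcal/mol: the second counts as about the same as in the gas phase.

For acetonitrile SMD leaves the barrier 0.9 kcal/mol below the conductor-like model's, the larger of the two gaps between the models.

In the product S2 is bonded to C1 and to O3.

Charges are IAO charges.

The labelled atoms are C1, the carbon with the two methyl groups, then S2 and O3, then C9, the carbon with the methoxy group, and C8, the carbon with the aldehyde group: C1-C9 and O3-C8 are the new bonds, while C1-S2 and C9-C8 each drop to a single bond.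

At the transition state the labelled atoms bear 0.71 e less charge, signs aside, than at the reactant end of the path.

Of every 100 steps computed alike whose labelled atoms bear over 0.10 e less charge, signs aside, at the transition state, acetonitrile in the conductor-like model lowers the barrier in 31, leaves it about the same in 36 and raises it in 33: this step is one of the 36 with about the same barrier; in SMD acetonitrile lowers this step's barrier. A basis as small as def2-SVP describes oxidised sulfur poorly. On the same geometries the more reliable ωB97M-V/def2-TZVP gives this step a gas-phase barrier of 41.4 kcal/mol.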